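The same four-membered ring can open in two ways. The starting structure is a ring of four atoms, one of them oxygen, with a chlorophenyl group on its one saturated carbon. Drawn with labels, it is `Clc1ccc([C@@H:9]2[CH:8]=[CH:6][O:1]2)cc1` on the E-alkene path and `Clc1ccc([C@H:9]2[CH:8]=[CH:6][O:1]2)cc1` on the Z-alkene path. These two drawings are mirror images, and either enantiomer can take either path.

O1 is bonded to C6 and C9, and C6 carries the double bond to C8. C9 holds the aryl group and one hydrogen, while C6 and C8 hold one hydrogen each.

Do the two paths change different bonds? They change the same four. O1-C9 breaks, O1-C6 rises to a double bond, C6-C8 drops to a single bond and C8-C9 rises to a double bond. The ring opens to a chain, with C6 as the carbonyl carbon at one end and C9 bonded to the aryl group at the other.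

The paths go by the name of the alkene that they give. One is `Clc1ccc([C@@H:9]2[CH:8]=[CH:6][O:1]2)cc1>>Clc1ccc(/[CH:9]=[CH:8]/[CH:6]=[O:1])cc1`, the E-alkene path, and the other is `Clc1ccc([C@H:9]2[CH:8]=[CH:6][O:1]2)cc1>>Clc1ccc(/[CH:9]=[CH:8]\[CH:6]=[O:1])cc1`, the Z-alkene path.

Three questions stand open. How far has the breaking bond come at each transition state? How high is each barrier? And where does each transition state stand along its path?

The bond to watch is O1-C9, the one that breaks. By bond order is meant the Wiberg bond order in the IAO basis, at B3LYP-D3(BJ)/def2-SVP. Along the path to `[O:1]=[CH:6]/[CH:8]=[CH:9]/c1ccc(Cl)cc1`, O1-C9 has covered 48% of the way to its product bond order at the E-alkene transition state. Along the path to `[O:1]=[CH:6]/[CH:8]=[CH:9]\c1ccc(Cl)cc1`, O1-C9 has covered 57% of the way to its product bond order at the Z-alkene transition state.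

Now the heights. What follows is electronic energy at ωB97M-V/def2-TZVP on geometries from B3LYP-D3(BJ)/def2-SVP in the gas phase wherever nothing else is named, with each barrier counted from the reactant at its lowest located minimum. For the two ring openings, going from the Z-alkene path to the E-alkene path lowers the barrier in electronic energy above the reactant at its lowest located minimum at ωB97M-V/def2-TZVP//B3LYP-D3(BJ)/def2-SVP in the gas phase by 8.5 kcal/mol, from 29.3 kcal/mol to 20.8 kcal/mol. The E-alkene path is favoured over the Z-alkene path, of the paths computed.

Where do the two saddle points stand between reactant and product? The transition state is central in both paths. And how do they compare on the breaking bond? Set against each other, the share of its change in bond order that O1-C9 has made at the Z-alkene transition state, 57%, is larger than that at the E-alkene transition state, 48%.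

Each path ends at its own alkene, and the next question concerns these two ends. How do the two open chains compare with the ring? For the two ring openings, the reaction energy in electronic energy between the separate, relaxed molecules of the two sides at ωB97M-V/def2-TZVP//B3LYP-D3(BJ)/def2-SVP in the gas phase on the E-alkene path, -28.3 kcal/mol, is lower than that on the Z-alkene path, -22.5 kcal/mol.

And the two barriers at the level of the geometries themselves? The barrier in electronic energy above the reactant at its lowest located minimum at B3LYP-D3(BJ)/def2-SVP in the gas phase on the E-alkene path, 16.3 kcal/mol, is lower than that on the Z-alkene path, 23.6 kcal/mol.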